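What can be read off the structures before any number is asked for? The reactant `[H]/N=[C:8](/[CH3:4])[CH2:3]C[CH:5]=[O:6]` carries an imine carbon, C8, with two carbon neighbours: the methyl carbon C4, which bears H4, and the methylene carbon C3. One further methylene links C3 to the aldehyde carbon C5, which is double-bonded to O6. The products are `[OH:6][CH:5]1C[CH2:3]1`, a ring of three carbons bearing a hydroxyl group, and `[CH2:4]=[C:8]=N`, in which the carbon between C4 and nitrogen is drawn with two double bonds. Two bonds form: C3-C5 closes, and O6-H4 is a new bond. Two bonds break: C3-C8 is lost, and C4-H4 is lost. C4-C8 rises to a double bond, and C5-O6 drops to a single bond. The reacting atoms form a ring of six atoms at the transition state.

What would one expect from this alone? The forecaster reasoned that both products should be less stable than the imine and the aldehyde they come from. It reasoned that the step should therefore cost energy overall, so that the transition state would be late. The forecaster argued that the barrier should exceed the reaction energy, and it thought the cleavage of the carbon-carbon bond would add a cost of its own. On sequence, the forecaster judged the hydrogen transfer to be the softest motion. It expected H4 to be on its way to O6 while C3-C8 would still be short, with cleavage and ring closure expected to come afterwards. The forecaster pictured no intermediate, so the path should run as one continuous stage.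

Before any of this can be tested, two conventions have to be known. For the energies: unless something else is named, an energy here is an electronic energy at B3LYP-D3(BJ)/def2-SVP in the gas phase, and a barrier is counted from the minimum at the reactant end of the path. For the bonds: the bond orders are of Wiberg's kind, in the IAO basis and the charges are IAO charges.

The natural place to start looking is near the reactant end of the path, at the four bonds that form or break. There, 25% into the stretch of the path in which the bonds change, the electronic energy at B3LYP-D3(BJ)/def2-SVP in the gas phase stands at 57.2 kcal/mol above the minimum at the reactant end of the path; C3-C5 is 2.12 Å long (bond order 0.13), O6-H4 is 1.80 Å long (0.05), C3-C8 is 2.07 Å long (0.74), C4-H4 is 1.10 Å long (0.89).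

Where does the top of the path lie? In the calculation, the transition state comes at 69% of the stretch of the path in which the bonds change. How high is it? The path's own level yields a barrier of 86.5 kcal/mol in electronic energy above the minimum at the reactant end of the path at B3LYP-D3(BJ)/def2-SVP in the gas phase. A second level, applied to the same geometries, returns a barrier of 92.0 kcal/mol in electronic energy above the minimum at the reactant end of the path at ωB97M-V/def2-TZVP//B3LYP-D3(BJ)/def2-SVP in the gas phase. On the height, then, the blind forecast of 55.0 kcal/mol for the barrier in electronic energy above the minimum at the reactant end of the path at B3LYP-D3(BJ)/def2-SVP in the gas phase lies 31.5 kcal/mol under the calculated value.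

What has to be known next is where the hydrogen stands once the top has been passed, and how the two carbon-carbon distances compare with it. Just beyond the transition state, 75% into the stretch of the path in which the bonds change, the electronic energy at B3LYP-D3(BJ)/def2-SVP in the gas phase stands at 83.9 kcal/mol above the minimum at the reactant end of the path; C3-C5 is 1.71 Å long (bond order 0.75), O6-H4 is 1.21 Å long (0.47), C3-C8 is 2.48 Å long (0.14), C4-H4 is 1.38 Å long (0.41).

A sceptic wants the sequence stated by a single measure for each bond. For the cleaving carbon-carbon bond, C3-C8 reaches half of its change at 50% of the stretch of the path in which the bonds change. For the bond from carbon to hydrogen, C4-H4 reaches half of its change at 73% of that stretch. Now the sequence itself. The blind forecast that C4-H4 would change before C3-C8 along the path does not hold: along the path C4-H4 lags behind C3-C8.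

How is the transition state to be placed between the two ends? The forecast that the transition state would be late does not hold: judged by how far the bond changes have come, the transition state is central.

One question is left, the number of stages. Here the forecast that the path would run in one stage holds: the path has a single stage.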